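The forecaster could see the drawn molecules and the bonds that change, and it could see no number from the calculation. The reaction as drawn is `[cH:8]1[c:2](C#CCCCc2ccccc2)ccc(CCN)[c:3]1OC.[CH3:1]>>[C:2]1(=CC=C(CCN)[C:3](OC)[C@@H:8]1[CH3:1])C#CCCCc1ccccc1`. C8 is the ring carbon bearing hydrogen, and its ring neighbours are C3, which bears the methoxy group, and C2, which bears the alkynyl chain. C1 is the carbon of the methyl radical. C8-C1 is the new bond, and in the drawn product C3-C8 and C8-C2 are single bonds. The drawing shows an attack of a small carbon radical on a ring carbon of a six-membered aromatic ring.

The forecaster reasoned that a plain benzene ring would give the baseline for the barrier, and that the substituents should pull it down somewhat. It reasoned that attack at C8 would put the unpaired electron on the two neighbouring ring carbons and on the carbon across the ring. Spin on C2 was expected to spread into the alkyne, which should be the most valuable help available. Spin on C3 should get smaller help from the methoxy oxygen. The aminoethyl chain and the remote phenyl group should matter little. The small methyl radical was expected to meet little hindrance from the flanking groups. Its near-neutral polarity should likewise bring little gain or loss from polar effects. The forecaster concluded that spreading the radical should bring the barrier somewhat under the benzene value. It expected the forming bond C8-C1 to be long, as in an early transition state.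

Now the calculation. The zero is the separate molecules, with gas-phase electronic energy. Both energies and geometries stem from OrbMol v2, a neural network potential.

The step as drawn comes with a reaction energy that comes to -20.8 kcal/mol between the isolated, relaxed molecules of the two sides. The addition at C8 faces a 6.7 kcal/mol barrier. The blind forecast of 5.5 kcal/mol for the barrier lies 1.2 kcal/mol under the calculated value. The barrier is that of a single initial conformer.

The two ring bonds at C8 come next. In the ring, the calculation shows C3-C8 of length 1.39 Å at the reactant end of the path and C8-C2 measuring 1.40 Å at the path's reactant end. Beside these stand C3-C8 measuring 1.41 Å at the transition state and C8-C2 measuring 1.42 Å in the transition state. The third picture has a C3-C8 separation of 1.50 Å at the path's end and C8-C2 measuring 1.51 Å at the product end of the path.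

Then comes the new bond, with C8-C1 of length 1.54 Å at the product end. The optimised structure of the saddle point has a C8-C1 length of 2.22 Å at the saddle. The forecast of 2.32 Å for C8-C1 is 0.10 Å longer than the calculated value. The potential mimics ωB97M-V/def2-TZVPD. A fit to DFT on steps of this kind raised the energy of the separated reactants by four tenths of a kcal/mol.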